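`C/[C:6]([CH3:5])=[CH:4]/[CH:8]=[N:1]/C1CC1>>C[C:6](=[CH2:5])/[CH:4]=[CH:8]\[NH:1]C1CC1`

`C/[C:6]([CH3:5])=[CH:4]/[CH:8]=[N:1]/c1cccc(C(F)(F)F)c1>>C[C:6](=[CH2:5])/[CH:4]=[CH:8]\[NH:1]c1cccc(C(F)(F)F)c1`

As drawn, from left to right, either reaction is a [1,5] sigmatropic shift of hydrogen from a methyl group, cis to the imine carbon and facing the lone pair of nitrogen, to the nitrogen of a 1-azadiene, giving a dienamine.

The one change between the two structures is the group on N1, an atom that gains a bond in the reaction. In the cyclopropyl member, N1 is attached to one carbon of a three-membered carbon ring. In the 3-(trifluoromethyl)phenyl member, N1 is attached to one carbon of a benzene ring, and the trifluoromethyl group stands meta to that ring carbon. The rest of the two reactants is the same chain: N1 is double-bonded to the imine carbon C8, C8 is singly bonded to C4, C4 is double-bonded to C6, and C6 bears two methyl groups. One of these methyl groups is C5, which carries the migrating hydrogen H5. In both reactions, the bond H5-N1 forms and the bond H5-C5 breaks, taking H5 from carbon to nitrogen. Along the chain, C5-C6 rises to a double bond, C4-C8 rises to a double bond, C6-C4 drops to a single bond and C8-N1 drops to a single bond. In each product, N1 carries the former H5, C8 and its group from the reactant. The C4-C8 double bond is drawn cis, with C6 and N1 on the same side, and C6 bears the other methyl group and the methylene carbon C5.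

A gap is called only where it is larger than 1.0 kcal/mol; all barriers here come from one level, B3LYP-D3(BJ)/def2-SVP, in the gas phase; either member's barrier starts from the reactant at its lowest located minimum; no structure is optimised anew for the other kind of energy: geometries and harmonic frequencies are those of B3LYP-D3(BJ)/def2-SVP; zero-point-corrected means that the zero-point energy of the harmonic vibrations is added to the electronic energy.

The cyclopropyl member comes to a barrier of 28.6 kcal/mol in electronic energy, the 3-(trifluoromethyl)phenyl member to one of 25.3 kcal/mol, a gap of 3.3 kcal/mol with the 3-(trifluoromethyl)phenyl member as the lower.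

In the zero-point-corrected energy one finds a barrier of 25.9 kcal/mol for the cyclopropyl member and of 22.5 kcal/mol for the 3-(trifluoromethyl)phenyl member, a gap of 3.4 kcal/mol with the 3-(trifluoromethyl)phenyl member as the lower.

From electronic energy to the zero-point-corrected energy the cyclopropyl member's barrier moves by -2.7 kcal/mol and the 3-(trifluoromethyl)phenyl member's by -2.8 kcal/mol: the gap (the 3-(trifluoromethyl)phenyl member's barrier less the cyclopropyl member's) goes from -3.3 kcal/mol to -3.4 kcal/mol and so moves by 0.1 kcal/mol.

Taking the counted pairs of the class together, 59 pairs of 47 reactions, the median size of a barrier's move is 2.8 kcal/mol, that of a gap's move 0.1 kcal/mol; 0.2 kcal/mol or less holds for eight of ten gaps; the order that is called in electronic energy, in 44 pairs, stands in the zero-point-corrected energy in 43, is turned round in none and is too close to call in 1; this pair is among those counted.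

For a further pair of this class, what the gap is in electronic energy serves as the estimate in the zero-point-corrected energy, and 0.2 kcal/mol is what eight of ten keep within; a barrier by itself moves by 2.8 kcal/mol in the median, at least twice as far as a gap (0.1 kcal/mol); the 0.2 kcal/mol comes from the spread of the gaps' moves and holds nothing of the error of the harmonic treatment.

This pair's own move of the gap, 0.1 kcal/mol, lies within the 0.2 kcal/mol of eight in ten; the pair's order holds: the 3-(trifluoromethyl)phenyl member has the lower barrier in electronic energy and in the zero-point-corrected energy.

How often such an estimate holds was counted on some computed cases of the class; for further cases it may hold less often.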